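We begin with what the forecaster could see: the structures, the bonds that change, the level, the medium and the question asked. It saw no number from any calculation. So let us write the step on the board as it saw it: `O=c1o[cH:4][c:3](-c2ccccc2)[cH:7][cH:5]1.CO[C:8]#[CH:2]>>CO[C:8]1=[CH:2][C@@H:5]2C(=O)O[C@H:4]1[C:3](c1ccccc1)=[CH:7]2`.

As drawn, from left to right, this step is a Diels-Alder reaction of a 2-pyrone with an alkyne.

Partner A is `O=c1[cH:5][cH:7][c:3](-c2ccccc2)[cH:4]o1`, which bears C3, C4, C5 and C7, and partner B is `[CH:2]#[C:8]OC`, which bears C2 and C8.

Reading the drawing, the ring of partner A has six atoms. C4 sits next to the ring oxygen, C5 sits next to the lactone carbonyl, and C3 carries the phenyl group. On partner B, C8 carries the methoxy group and C2 is the terminal carbon. The new bonds are C5-C2 and C4-C8. In the product, C7-C3 and C2-C8 are drawn as double bonds, while C5-C7 and C3-C4 are drawn as single bonds.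

From these structures the forecaster reasoned that the carbonyl group would draw electron density away from C5, and so mistook C5 for the electrophilic end of the diene, which in this pyrone is C4. It reasoned that the methoxy group would push electron density onto C2. On that mistaken view of the diene, C2 and C5 should be the strongest pairing, so C5-C2 should be the shorter forming bond at the transition state and C4-C8 should be the longer one. The forecaster reasoned that the pyrone ring would be a sluggish diene and that the alkyne would be an unreactive partner, which should cost energy at the barrier. The forecaster expected an exothermic step with forming bonds still long, and it pictured a central transition state.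

Now we leave the drawing and turn to the calculation. The path runs in one stage, and the saddle point carries a single imaginary frequency of 509i cm-1. We take the new bonds one at a time. The optimised structure has a C5-C2 distance of 2.41 Å at the transition state, and the forecast of 2.12 Å for C5-C2 came out 0.29 Å too short.

The bond at the methoxy-bearing carbon comes with a C4-C8 distance of 2.12 Å. The forecast of 2.60 Å for C4-C8 came out 0.48 Å too long.

For scale, the finished product has a C5-C2 distance of 1.53 Å at the product end of the path and a C4-C8 distance of 1.52 Å.

Distances are one measure, and bond orders are another, so we write those up next: the charges are IAO charges and the bond orders are of Wiberg's kind, in the IAO basis, at B3LYP-D3(BJ)/def2-SVP. The two new bonds show a bond order of 0.26 for C5-C2 at the transition state and a bond order of 0.35 for C4-C8. Around the ring of partner A we find a bond order of 1.37 for C7-C3, a bond order of 1.46 for C5-C7 and a bond order of 1.32 for C3-C4. The alkyne unit of partner B shows a bond order of 2.36 for C2-C8.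

How far has each new bond come? C5-C2 stands at 26% of its change in bond order, and C4-C8 stands at 36% of its change in bond order. On average the two forming bonds stand at 31% of their change in bond order.

The blind forecast that the transition state would be central does not hold: this is an early transition state.

Next we look at the frontier orbitals of the two partners, where the gap from the HOMO of partner B to the LUMO of partner A at B3LYP-D3(BJ)/def2-SVP, 4.7 eV, is smaller than the gap from the HOMO of partner A to the LUMO of partner B at B3LYP-D3(BJ)/def2-SVP, 7.7 eV.

That leaves the energies, and we fix the convention on the board: unless something else is named, an energy here is an electronic energy at ωB97M-V/def2-TZVP on geometries from B3LYP-D3(BJ)/def2-SVP in the gas phase, and a barrier is counted from the complex of the two partners. The step as a whole comes with a -44.7 kcal/mol reaction energy in electronic energy between the minima at the two ends of the path at ωB97M-V/def2-TZVP//B3LYP-D3(BJ)/def2-SVP in the gas phase.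

The climb to the saddle point is a barrier of 26.7 kcal/mol in electronic energy above the complex of the two partners at ωB97M-V/def2-TZVP//B3LYP-D3(BJ)/def2-SVP in the gas phase.

The blind forecast of 22.0 kcal/mol for the barrier in electronic energy above the complex of the two partners at ωB97M-V/def2-TZVP//B3LYP-D3(BJ)/def2-SVP in the gas phase came out 4.7 kcal/mol too low.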